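I start with what is drawn. The reactant is `[O:6]=[CH:2][CH2:4][C@@H:9]1[O:7][CH2:8]1`. It has an aldehyde group, O6 double-bonded to C2. C2 carries the methylene C4. C4 hangs on C9, a carbon of the epoxide ring. That three-membered ring is C9, O7 and C8, with C8 a methylene.

Now the product, `[O:6]([CH:2]=[CH2:4])[CH2:8][CH:9]=[O:7]`. O6 sits between C2 and C8, an ether oxygen. C2 and C4 make a vinyl group. C9 and O7 make a new aldehyde group.

I commit to the bond list. O6-C8 forms. C8-O7 breaks, so the epoxide opens. C4-C9 breaks, so the carbon chain is cut. C9-O7 rises to a double bond. C2-C4 rises to a double bond. O6-C2 drops to a single bond. That makes six bonds changing.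

I trace the reacting atoms round: O6, C2, C4, C9, O7, C8, then again O6. At the saddle point these atoms form a ring of six.

The whole step reads `[O:6]=[CH:2][CH2:4][C@@H:9]1[O:7][CH2:8]1>>[O:6]([CH:2]=[CH2:4])[CH2:8][CH:9]=[O:7]`.

What is open? How high is the barrier for this step? How much does that number move when the level changes on the same set of geometries? What does each level give for the reaction energy?

I need a convention for the energies, and it is this: unless something else is named, an energy here is an electronic energy at B3LYP-D3(BJ)/def2-SVP in the gas phase, and a barrier is counted from the minimum at the reactant end of the path.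

I take the barriers now. The calculation gives this: with the saddle point and the minima on both sides kept as optimised at B3LYP-D3(BJ)/def2-SVP, the barrier in electronic energy above the minimum at the reactant end of the path in the gas phase comes to 58.8 kcal/mol at M06-2X/def2-TZVP, 54.5 kcal/mol at ωB97M-V/def2-TZVP and 51.3 kcal/mol at B3LYP-D3(BJ)/def2-SVP.

Next, the reaction energies, level by level. At the geometry's own level the calculation gives a reaction energy of -5.5 kcal/mol in electronic energy between the minima at the two ends of the path at B3LYP-D3(BJ)/def2-SVP in the gas phase. The next functional gives a reaction energy of -2.8 kcal/mol in electronic energy between the minima at the two ends of the path at M06-2X/def2-TZVP//B3LYP-D3(BJ)/def2-SVP in the gas phase. The third gives a reaction energy of -2.9 kcal/mol in electronic energy between the minima at the two ends of the path at ωB97M-V/def2-TZVP//B3LYP-D3(BJ)/def2-SVP in the gas phase.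

Now the shifts of the barrier against the geometry's own level, in the same order. By the calculation, going from B3LYP-D3(BJ)/def2-SVP to M06-2X/def2-TZVP//B3LYP-D3(BJ)/def2-SVP, in electronic energy in the gas phase, raises the barrier, counted from the minimum at the reactant end of the path, by 7.5 kcal/mol. For the other functional, going from B3LYP-D3(BJ)/def2-SVP to ωB97M-V/def2-TZVP//B3LYP-D3(BJ)/def2-SVP, in electronic energy in the gas phase, raises the barrier, counted from the minimum at the reactant end of the path, by 3.2 kcal/mol.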